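A: Looking at `COc1ccc2c(c1)OC=C(c1ccc(OC)c(OC)c1)[C@@H]2[OH:9].CN(C)c1cc[n+:2]([C:8](C)=O)cc1.CC(C)C(=O)[O-:4]>>COc1ccc2c(c1)OC=C(c1ccc(OC)c(OC)c1)[C@@H]2[O:9][C:8](C)=O.CC(C)C(=O)[OH:4].CN(C)c1cc[n:2]cc1`, the forecaster pictured the isobutyrate as a strong base that would make O9 highly nucleophilic as H9 departed.

B: What class of step is that?

A: As drawn, the step is an acyl transfer from an acyl pyridinium ion to an alcohol, with a carboxylate taking the proton.

B: And the electrophile?

A: The forecaster judged the acetyl dimethylaminopyridinium a very good electrophile. It expected the dimethylamino group to temper that somewhat and to make the pyridine a poorer leaving group.

B: What about the alcohol?

A: The forecaster judged the secondary oxygen to be not strongly deactivated.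

B: And the charges?

A: The forecaster expected the carboxylate and the hydroxyl group to be strongly bound in the reactants by Coulomb attraction. It reasoned that part of that binding would be given up as the charge became neutralised.

B: What did the forecaster have to go on?

A: The forecaster had the drawings, the bonds that change, the method and what was asked, but no number. From those points the forecaster guessed a figure for the barrier.

B: And the look of the transition state?

A: The forecaster argued that a carboxylate in the gas phase should be far more basic than the alcohol. It thought developing alkoxide character would drive the attack. It expected O9-H9 to be clearly stretched. It also expected O9-C8 to be long beside a finished ester bond but substantially formed, with a near-tetrahedral arrangement at C8.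

B: Now the calculation. What stands behind its numbers?

A: The neural network potential OrbMol v2 gave both energies and geometries. The potential was trained to match ωB97M-V with def2-TZVPD. Each electronic energy holds a correction from a small network trained on similar steps at the potential's target DFT level. Counting starts at the path's first minimum, with gas-phase electronic energy; in that minimum the molecules form a single complex.

B: How high is the step?

A: The step has a barrier that comes to 7.1 kcal/mol. The blind forecast of 11.0 kcal/mol for the barrier was 3.9 kcal/mol too high. The barrier counts from a single arrangement and conformer of the partners, and a lower one may exist.

B: And overall?

A: The step comes with a reaction energy of -14.7 kcal/mol between the two end minima, with the products together as one complex.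

B: Take the bond to the pyridine nitrogen. C8-N2 breaks in this step.

A: The Wiberg bond orders were taken from GFN2-xTB. The acyl pyridinium reactant shows C8-N2 measuring 1.47 Å at the path's start, beside C8-N2 at 1.52 Å in the transition structure. That saddle point carries a C8-N2 bond order of 0.84.

B: And O9-C8, the new bond to the acetyl carbon?

A: The ester linkage shows O9-C8 measuring 1.36 Å at the product end, beside O9-C8 measuring 1.99 Å in the transition structure. The guess of 1.75 Å for O9-C8 was 0.24 Å too short. The saddle point carries an O9-C8 bond order of 0.29.

B: What of H9-O4, the new bond to the proton?

A: The acid product shows an H9-O4 separation of 0.98 Å at the product end of the path, beside an H9-O4 separation of 1.27 Å at the saddle. The saddle point carries an H9-O4 bond order of 0.35.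

B: That leaves O9-H9, the bond that the alcohol gives up.

A: The saddle point carries an O9-H9 bond order of 0.48. The alcohol reactant shows O9-H9 measuring 0.99 Å at the path's start, beside an O9-H9 length of 1.15 Å in the transition structure. The forecast of 1.20 Å for O9-H9 proved 0.05 Å too long. Electronic energies contain no zero-point energy, while a hydrogen moves in this step. The path ends with the pyridine off the carbon, and a shallow adduct in between cannot be ruled out at the reference level.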